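Let me start with the drawing. The tert-butyl member is `CO[C@:1]1(C(C)(C)C)[CH:2]=[CH:5][C:3]1=O` and the 2-furyl member is `CO[C@@:1]1(c2ccco2)[CH:2]=[CH:5][C:3]1=O`. The drawn ring has four atoms: C1, C2, C5 and C3. C3 is the ketone carbon. C1 carries a methoxy group in both members, and the second group on C1 is the one change. That group therefore sits directly on an atom that loses a bond. I commit to the bond changes next. C3-C1 breaks, and the ring opens to a ketene. C2-C1 rises to a double bond. C3-C5 rises to a double bond. C5-C2 drops to a single bond.

Before any number, I set down what the forecaster reasoned from the structures. The forecaster pictured the methoxy group turning outward and the varied group turning inward as the ring opens. It thought a tert-butyl group forced inward would collide with the ketene unit and gain nothing electronically. The forecaster expected the flat 2-furyl ring to turn edge-on at less cost. It also reasoned that C1 would develop partial radical or cationic character that the 2-furyl ring could delocalize. The forecaster expected the 2-furyl member to have the lower barrier and named a figure for the gap.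

Energies are given in electronic energy at ωB97M-V/def2-TZVP//B3LYP-D3(BJ)/def2-SVP in the gas phase, unless something else is named, and a barrier is counted from the minimum at the reactant end of the path. Now the order of the two members: the blind forecast that the 2-furyl member would have the lower barrier holds: the barrier in electronic energy above the minimum at the reactant end of the path at ωB97M-V/def2-TZVP//B3LYP-D3(BJ)/def2-SVP in the gas phase for the 2-furyl member, 25.6 kcal/mol, is lower than that for the tert-butyl member, 29.5 kcal/mol. The blind forecast of 5.0 kcal/mol for the gap by which the 2-furyl member would lie below the other, both barriers taken in electronic energy above the minimum at the reactant end of the path at ωB97M-V/def2-TZVP//B3LYP-D3(BJ)/def2-SVP in the gas phase, came out 1.1 kcal/mol too large, which counts as a hit. With the tert-butyl group replaced by the 2-furyl ring on C1, the barrier in electronic energy above the minimum at the reactant end of the path at ωB97M-V/def2-TZVP//B3LYP-D3(BJ)/def2-SVP in the gas phase of the 2-furyl member lies 3.9 kcal/mol below that of the tert-butyl member.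

Now I turn to the transition states. The one bond that breaks is C3-C1, and the change sits on its C1 end. I ask about that bond and its two end atoms. The bond orders are of Wiberg's kind, in the IAO basis and the charges are IAO charges, at B3LYP-D3(BJ)/def2-SVP. In the calculation, the two members are about the same in the share of its change in bond order that C3-C1 has made, the charge on C3 and the charge on C1, all at the transition state. Where does each saddle point stand on its path? The transition state is late in both members. And where does the step end? The reaction energy in electronic energy between the minima at the two ends of the path at ωB97M-V/def2-TZVP//B3LYP-D3(BJ)/def2-SVP in the gas phase for the tert-butyl member, 1.1 kcal/mol, is higher than that for the 2-furyl member, -6.7 kcal/mol.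

One pair of barriers remains to set beside these. The tert-butyl member has a 25.2 kcal/mol barrier in electronic energy above the minimum at the reactant end of the path at B3LYP-D3(BJ)/def2-SVP in the gas phase for the tert-butyl member. The other member comes to a 20.3 kcal/mol barrier in electronic energy above the minimum at the reactant end of the path at B3LYP-D3(BJ)/def2-SVP in the gas phase for the 2-furyl member.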